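Take the structures before any number. In `[H]/[N:3]=[N:2]/[C:7]1(C)C[C:9]1=C` the nitrogen-nitrogen double bond carries a hydrogen on N3, and N2 is attached to C7. C7 bears a methyl group and belongs to a three-membered ring, whose other members are a methylene carbon and C9. C9 carries an exocyclic methylene group, and C7 and C9 are bonded directly. The other reactant is `[H][H]`.

What has to change on the way to `C=[CH:9]C/[C:7](C)=[N:2]\[NH2:3]`? Ha-Hb breaks, and C7-C9 breaks, which opens the three-membered ring. C9-Hb forms, and N3-Ha forms. N3-N2 drops to a single bond, and C7-N2 rises to a double bond. Two bonds form and two break, all in the same step, and at the saddle point the reacting atoms form a ring of six atoms.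

The saddle point and the minima on both sides were optimised at B3LYP-D3(BJ)/def2-SVP in the gas phase; every other level named here is a single point on those geometries. A sceptic now wants two things. How far does this barrier differ from level to level, and how high is it at each one? The ground rules come next: energies are given in electronic energy at B3LYP-D3(BJ)/def2-SVP in the gas phase, unless something else is named, and a barrier is counted from the separated molecules.

Start with the differences. What does the dispersion term of the geometry's own level do to the barrier? At B3LYP-D3(BJ)/def2-SVP, in electronic energy, the D3(BJ) dispersion term lowers the barrier, counted from the separated molecules, by 3.3 kcal/mol. What of M06-2X/def2-TZVP, which differs in both functional and basis set? In electronic energy in the gas phase, the change from B3LYP-D3(BJ)/def2-SVP to M06-2X/def2-TZVP//B3LYP-D3(BJ)/def2-SVP raises the barrier, counted from the separated molecules, by 10.0 kcal/mol. And ωB97M-V/def2-TZVP, another functional on that basis set? In electronic energy in the gas phase, the change from B3LYP-D3(BJ)/def2-SVP to ωB97M-V/def2-TZVP//B3LYP-D3(BJ)/def2-SVP raises the barrier, counted from the separated molecules, by 10.5 kcal/mol.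

Differences alone leave the heights unknown, so the barriers themselves have to be set down, level by level. The calculation starts from a barrier in electronic energy above the separated molecules at B3LYP-D3(BJ)/def2-SVP in the gas phase that comes to 33.6 kcal/mol. The first single point brings a barrier in electronic energy above the separated molecules at B3LYP/def2-SVP//B3LYP-D3(BJ)/def2-SVP in the gas phase that comes to 36.9 kcal/mol. The second brings a barrier in electronic energy above the separated molecules at M06-2X/def2-TZVP//B3LYP-D3(BJ)/def2-SVP in the gas phase that comes to 43.6 kcal/mol. The third brings a barrier in electronic energy above the separated molecules at ωB97M-V/def2-TZVP//B3LYP-D3(BJ)/def2-SVP in the gas phase that comes to 44.0 kcal/mol.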